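What can be read off the drawing before any calculation? The enone `[CH2:7]=[CH:3][C:6](=[O:4])C1CC1` has a cyclopropyl group on C6. C6 also bears the carbonyl oxygen O4 and the carbon C3, and C3 is double-bonded to the terminal methylene carbon C7. In cyclopropene, `[CH:5]1=[CH:9]C1`, the double bond C5-C9 lies in a three-membered ring whose third atom is a methylene carbon.

What has to happen to these two molecules? Two bonds must form, C7-C9 and O4-C5, and a ring of six atoms closes through O4, C6, C3, C7, C9 and C5. C3-C6 rises to a double bond, while C7-C3, C6-O4 and C9-C5 each drop to a single bond. The endo path is written `C1CC1[C:6]([CH:3]=[CH2:7])=[O:4].C1[CH:9]=[CH:5]1>>C1CC1[C:6]1=[CH:3][CH2:7][C@H:9]2C[C@H:5]2[O:4]1`.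

Where, then, is the fork? The bonds are the same on both paths. The paths go by the names endo and exo, with `C1=C(C2CC2)O[C@@H]2C[C@@H]2C1` drawn as the endo product and `C1=C(C2CC2)O[C@H]2C[C@H]2C1` as the exo product, though these are mirror images and each path gives both enantiomers.

What might one anticipate from the structures alone? The forecaster reasoned that one of the two hydrogens on the methylene carbon of cyclopropene would sit over the enone on the endo approach and interact attractively with its pi system. The forecaster thought that the bent ring bonds would also overlap favourably in that orientation. The exo approach should give less stabilization. The forecaster expected that the endo path would have the lower barrier. The forecaster judged that the cyclopropyl group on C6 might trim that endo advantage slightly.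

Unless something else is named, an energy here is an electronic energy at ωB97M-V/def2-TZVP on geometries from B3LYP-D3(BJ)/def2-SVP in the gas phase, and a barrier is counted from the separated molecules. On the ordering of the two paths, the blind forecast that the endo path would have the lower barrier holds: the barrier in electronic energy above the separated molecules at ωB97M-V/def2-TZVP//B3LYP-D3(BJ)/def2-SVP in the gas phase on the endo path, 11.8 kcal/mol, is lower than that on the exo path, 16.3 kcal/mol. The blind forecast of 1.5 kcal/mol for the gap by which the endo path would lie below the other, both barriers taken in electronic energy above the separated molecules at ωB97M-V/def2-TZVP//B3LYP-D3(BJ)/def2-SVP in the gas phase, came out 3.0 kcal/mol too small.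

How wide is the separation in the calculation? The barrier in electronic energy above the separated molecules at ωB97M-V/def2-TZVP//B3LYP-D3(BJ)/def2-SVP in the gas phase of the endo path lies 4.5 kcal/mol below that of the exo path. The endo path is favoured over the exo path, of the paths computed.

A barrier alone leaves open what the structure at the top looks like. How long are the two new bonds there? The endo saddle point has lengths of 2.12 Å for C7-C9 and 2.27 Å for O4-C5 at the endo transition state. The exo saddle point has lengths of 2.14 Å for C7-C9 and 2.23 Å for O4-C5 at the exo transition state.

Before any charge enters, one definition is needed: by bond order is meant the Wiberg bond order in the IAO basis, by charge the IAO charge, at B3LYP-D3(BJ)/def2-SVP. Which quantities do the two paths share at that point? The two paths are about the same in the C7-C9 distance, the charge on O4, the charge on C9 and the charge on C5, all at the transition state. What about the remaining new bond? O4-C5 at the exo transition state, 2.23 Å, is shorter than that bond at the endo transition state, 2.27 Å. And how do the two new bonds stand to one another in the endo structure? At the endo transition state, C7-C9 is further along than O4-C5. How far along the path do the saddle points lie? The transition state is early in both paths. The charge on C7 is the one left to check, and the calculation has -0.21 e on C7 at the endo transition state beside -0.19 e on C7 at the exo transition state.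

How do the two product sides compare in energy? The reaction energy in electronic energy between the separate, relaxed molecules of the two sides at ωB97M-V/def2-TZVP//B3LYP-D3(BJ)/def2-SVP in the gas phase on the exo path, -52.6 kcal/mol, and that on the endo path, -52.6 kcal/mol, are about the same.

Does the order of the two barriers hang on the method? The barrier in electronic energy above the separated molecules at B3LYP-D3(BJ)/def2-SVP in the gas phase on the exo path, 9.7 kcal/mol, is higher than that on the endo path, 5.6 kcal/mol.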